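`[CH2:1]=[N+:6]=[N-:8].FC(F)[C:5]#[CH:2]>>FC(F)[C:5]1=[CH:2][N:8]=[N:6][CH2:1]1`

`[CH2:1]=[N+:6]=[N-:8].c1coc([C:5]#[CH:2])n1>>c1coc([C:5]2=[CH:2][N:8]=[N:6][CH2:1]2)n1`

As drawn, from left to right, either reaction is a 1,3-dipolar cycloaddition of a diazo compound to an alkyne.

The single change between the two structures is the group on C5, which is a difluoromethyl group in the difluoromethyl member and an oxazol-2-yl ring in the oxazol-2-yl member. In the difluoromethyl group one carbon bears two fluorines and a hydrogen; the oxazol-2-yl ring has five atoms and is attached through the carbon that stands between its oxygen and its nitrogen. The partner of either alkyne is the same molecule, diazomethane, a chain of three atoms: the methylene carbon C1, the middle atom N6 with a formal positive charge, and the terminal atom N8 with a formal negative charge. Each alkyne is terminal: C5 and C2 are joined by a triple bond, and C2 carries a hydrogen. In both members two new bonds form, C1-C5 and N8-C2, and no bond breaks as drawn. The double bond C1-N6 drops to a single bond, and the triple bond C5-C2 drops to a double bond. The changed group stands directly on a reacting atom: C5 gains the bond to C1. Each product is a ring of five atoms, C1, N6, N8, C2 and C5, with double bonds N6-N8 and C5-C2 as drawn and the changed group outside the ring.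

A gap is called only where it is larger than 1.0 kcal/mol; all barriers here are electronic energies from one level, B3LYP-D3(BJ)/def2-SVP; no structure is optimised anew in the solvent model: the geometries are the gas-phase ones; the zero of both barriers is the separated molecules. The difluoromethyl member's barrier stands at 7.1 kcal/mol and the oxazol-2-yl member's at 8.0 kcal/mol in the gas phase; at 0.9 kcal/mol apart the two are too close to call. The difluoromethyl member comes to a barrier of 9.0 kcal/mol in a conductor-like polarizable continuum model of acetonitrile, the oxazol-2-yl member to one of 10.3 kcal/mol, a gap of 1.3 kcal/mol with the difluoromethyl member as the lower. From the gas phase to the conductor-like model of acetonitrile the difluoromethyl member's barrier moves by +1.9 kcal/mol and the oxazol-2-yl member's by +2.3 kcal/mol; the gap, the oxazol-2-yl member's barrier less the difluoromethyl member's, goes from +0.9 kcal/mol to +1.3 kcal/mol: a move of 0.4 kcal/mol. Among 326 counted pairs that 312 reactions of the class form, the median size of a barrier's move is 1.5 kcal/mol, that of a gap's move 0.6 kcal/mol; 1.4 kcal/mol or less holds for eight of ten gaps; 225 of the pairs have a gap that is called in the gas phase: in the conductor-like model of acetonitrile the order is kept in 203 of these, turned round in 1 and too close to call in 21; this pair is one of those counted. For a further pair of this class, the estimate of the gap in the conductor-like model of acetonitrile is the gap in the gas phase, to within 1.4 kcal/mol in eight cases of ten; a single barrier is another matter: its median move, 1.5 kcal/mol, is at least twice the gap's, 0.6 kcal/mol; these numbers are on the change of medium alone, not on how true the continuum model is. For this pair the gap's move is 0.4 kcal/mol: within the 1.4 kcal/mol of eight in ten; too close to call in the gas phase, the pair's order is called in the conductor-like model of acetonitrile: the difluoromethyl member has the lower barrier.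

How often such an estimate holds was counted on some computed cases of the class; for further cases it may hold less often.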